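Student: What can I read off this step from its drawing, and what margin do I keep when I carry its numbers to a further step of the same class?

Tutor: Begin with the groups at the reacting atoms, in the step as drawn: `[CH2:2]=[NH+:1][CH2-:7].C[C:3](C)=[CH:5]C(F)F>>C[C:3]1(C)[CH2:2][NH:1][CH2:7][C@@H:5]1C(F)F`. As drawn, from left to right, this step is a 1,3-dipolar cycloaddition of an azomethine ylide to an alkene. The ylide is a chain of three atoms. C2, a methylene end, is double-bonded to N1, which bears one hydrogen and a formal positive charge; N1 is singly bonded to C7, a second methylene end with a formal negative charge. The alkene has its double bond between C3 and C5. C3 bears two methyl groups, and C5 bears one hydrogen and a difluoromethyl group. On the product side stands one molecule with no formal charges. Two bonds are new there: C2-C3 forms, and C7-C5 forms. The two drawn double bonds are gone: C2-N1 drops to a single bond, and C3-C5 drops to a single bond. The new bonds close a saturated five-membered ring of C3, C2, N1, C7 and C5, and the product is drawn with one defined configuration at C5.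

The energies are electronic, in the gas phase; by reaction energy is meant the difference between the separate, relaxed molecules of the two sides; one set of geometries, optimised at B3LYP-D3(BJ)/def2-SVP, serves both levels. At B3LYP-D3(BJ)/def2-SVP this step's reaction energy is -67.0 kcal/mol; at B3LYP-D3(BJ)/def2-TZVP it is -60.4 kcal/mol; the shift is +6.6 kcal/mol. In this class, with 449 steps counted, the shift has a median of +6.7 kcal/mol, eight of ten from +5.9 kcal/mol to +8.0 kcal/mol; this step, one of those counted, lies inside that span. Given a further step of the class, add 6.7 kcal/mol to its reaction energy at B3LYP-D3(BJ)/def2-SVP to estimate the one at B3LYP-D3(BJ)/def2-TZVP, allowing 1.3 kcal/mol, as far as that span reaches from the median; that margin is on the change of level alone. Applied to this step, the rule turns -67.0 kcal/mol into -60.3 kcal/mol (plus 6.7 kcal/mol), against -60.4 kcal/mol at B3LYP-D3(BJ)/def2-TZVP; the difference, 0.1 kcal/mol, is inside the margin. This step's reaction energy is better taken from ωB97M-V/def2-TZVP, which on the same geometries gives -74.1 kcal/mol.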